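I look at the drawing. The step as drawn: `Cl[C:3]([C@H:7](c1ccccc1)[CH2:4][CH:9]=[CH2:5])=[CH2:2]>>Cl/[C:3](=[CH:7]/c1ccccc1)[CH2:2][CH2:5][CH:9]=[CH2:4]` C3 carries the chlorine and a double bond to the methylene end C2. C7, the carbon beside it, carries the phenyl group and is joined to C4. C4 is joined to C9, and C9 holds a double bond to the methylene end C5.

Now I read across the arrow. C5-C2 forms. C4-C7 breaks. C7-C3 rises to a double bond, and C9-C4 rises to a double bond. C3-C2 drops to a single bond, and C5-C9 drops to a single bond. The chlorine stays on C3, and the phenyl group stays on C7. As drawn, from left to right, this step is a Cope rearrangement.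

The saddle point and the minima on both sides were optimised at B3LYP-D3(BJ)/def2-SVP in gas phase. At that saddle point the reacting atoms form a ring of six atoms, a chair. Every other level I use is a single point on those geometries.

So I have three questions. How high is the barrier? What is the reaction energy? How far do the two numbers differ from level to level?

Unless the sentence names something else, read every energy as electronic energy at B3LYP-D3(BJ)/def2-SVP in the gas phase and every barrier as measured from the reactant at its lowest located minimum. I begin at the geometry's own level, where the step carries a barrier of 30.8 kcal/mol at B3LYP-D3(BJ)/def2-SVP in the gas phase, in electronic energy, above the reactant at its lowest located minimum. Between its two ends the calculation puts a reaction energy of -3.4 kcal/mol at B3LYP-D3(BJ)/def2-SVP in the gas phase, in electronic energy, between the reactant and the product, each at its lowest located minimum.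

Now I keep the basis set and take another functional. The step then carries a barrier of 33.5 kcal/mol at B3LYP/def2-SVP//B3LYP-D3(BJ)/def2-SVP in the gas phase, in electronic energy, above the reactant at its lowest located minimum. Its two ends are separated by a reaction energy of -5.8 kcal/mol at B3LYP/def2-SVP//B3LYP-D3(BJ)/def2-SVP in the gas phase, in electronic energy, between the reactant and the product, each at its lowest located minimum. Set against B3LYP-D3(BJ)/def2-SVP, B3LYP/def2-SVP//B3LYP-D3(BJ)/def2-SVP raises the barrier, counted from the reactant at its lowest located minimum, by 2.7 kcal/mol; both barriers are in electronic energy in the gas phase.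

I go back to the geometry's own functional and change the basis set alone. This step now has a barrier of 29.2 kcal/mol at B3LYP-D3(BJ)/6-31G(d)//B3LYP-D3(BJ)/def2-SVP in the gas phase, in electronic energy, above the reactant at its lowest located minimum. For its two ends I get a reaction energy of -4.6 kcal/mol at B3LYP-D3(BJ)/6-31G(d)//B3LYP-D3(BJ)/def2-SVP in the gas phase, in electronic energy, between the reactant and the product, each at its lowest located minimum. Set against B3LYP-D3(BJ)/def2-SVP, B3LYP-D3(BJ)/6-31G(d)//B3LYP-D3(BJ)/def2-SVP lowers the barrier, counted from the reactant at its lowest located minimum, by 1.6 kcal/mol; both barriers are in electronic energy in the gas phase.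

One more basis set with that functional. The saddle point now stands at a barrier of 30.5 kcal/mol at B3LYP-D3(BJ)/def2-TZVP//B3LYP-D3(BJ)/def2-SVP in the gas phase, in electronic energy, above the reactant at its lowest located minimum. The ends of the step are separated by a reaction energy of -3.9 kcal/mol at B3LYP-D3(BJ)/def2-TZVP//B3LYP-D3(BJ)/def2-SVP in the gas phase, in electronic energy, between the reactant and the product, each at its lowest located minimum. Set against B3LYP-D3(BJ)/def2-SVP, B3LYP-D3(BJ)/def2-TZVP//B3LYP-D3(BJ)/def2-SVP moves the barrier, counted from the reactant at its lowest located minimum, by 0.3 kcal/mol: the two values count as about the same; both barriers are in electronic energy in the gas phase.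

Two other functionals remain, both on the basis set I just used. I take the first one. The step carries a barrier of 34.8 kcal/mol at M06-2X/def2-TZVP//B3LYP-D3(BJ)/def2-SVP in the gas phase, in electronic energy, above the reactant at its lowest located minimum. Its ends give a reaction energy of -2.8 kcal/mol at M06-2X/def2-TZVP//B3LYP-D3(BJ)/def2-SVP in the gas phase, in electronic energy, between the reactant and the product, each at its lowest located minimum. Set against B3LYP-D3(BJ)/def2-SVP, M06-2X/def2-TZVP//B3LYP-D3(BJ)/def2-SVP raises the barrier, counted from the reactant at its lowest located minimum, by 4.0 kcal/mol; both barriers are in electronic energy in the gas phase.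

Now the remaining one. Here the saddle point has a barrier of 37.1 kcal/mol at ωB97X-D/def2-TZVP//B3LYP-D3(BJ)/def2-SVP in the gas phase, in electronic energy, above the reactant at its lowest located minimum. Between chloride-bearing reactant and product I write down a reaction energy of -3.5 kcal/mol at ωB97X-D/def2-TZVP//B3LYP-D3(BJ)/def2-SVP in the gas phase, in electronic energy, between the reactant and the product, each at its lowest located minimum. Set against B3LYP-D3(BJ)/def2-SVP, ωB97X-D/def2-TZVP//B3LYP-D3(BJ)/def2-SVP raises the barrier, counted from the reactant at its lowest located minimum, by 6.3 kcal/mol; both barriers are in electronic energy in the gas phase.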